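In `C[C:4]1(C)[CH:2]=[CH:1][C:9](c2ccco2)=[CH:6][S:7]1>>C[C:4](C)=[CH:2]/[CH:1]=[C:9](/c1ccco1)[CH:6]=[S:7]`, two methyl groups sit on C4, the saturated ring carbon bound to S7, and a furyl group sits on C9, next to C6, the ring carbon that is bound to S7 from the other side. What kind of step is this?

The step drawn here, read from left to right, is a six-electron ring opening of a 2H-thiopyran, in which the bond from sulfur to the saturated ring carbon breaks, to an open-chain thiocarbonyl compound with a cis middle double bond.

Which bonds have to change in the drawing? S7-C4 breaks, C4-C2 rises to a double bond, C2-C1 drops to a single bond, C1-C9 rises to a double bond, C9-C6 drops to a single bond, and S7-C6 rises to a double bond.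

What could anyone foresee from this alone? The forecaster reasoned that a thiocarbonyl was a poor replacement for a carbon-sulfur single bond, and it expected the opening to be uphill. The forecaster expected the two methyl groups to soften that cost by making the C4-C2 double bond trisubstituted. It reasoned that conjugation of the furyl group with the open chain would favour the product over the ring. The forecaster reasoned that the opening would have to climb the reaction energy and then the barrier of the reverse closure on top of it. It thought the methyl groups on C4 would help to stretch S7-C4.

So how high is the climb, and counted from where? Unless something else is named, barriers are counted from the reactant at its lowest located minimum and given in electronic energy, in the gas phase, at ωB97M-V/def2-TZVP//B3LYP-D3(BJ)/def2-SVP.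

The calculation gives a barrier of 32.2 kcal/mol in electronic energy above the reactant at its lowest located minimum at ωB97M-V/def2-TZVP//B3LYP-D3(BJ)/def2-SVP in the gas phase. The blind forecast of 30.0 kcal/mol for the barrier in electronic energy above the reactant at its lowest located minimum at ωB97M-V/def2-TZVP//B3LYP-D3(BJ)/def2-SVP in the gas phase was 2.2 kcal/mol too low.

Is that zero the only one to ask about? The path's own starting minimum offers a second zero, and there the computed value is a barrier of 32.2 kcal/mol in electronic energy above the minimum at the reactant end of the path at ωB97M-V/def2-TZVP//B3LYP-D3(BJ)/def2-SVP in the gas phase.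

What happens to the barrier when the level changes and the structures stay? Keeping the structures of the saddle point and of the minima on both sides as B3LYP-D3(BJ)/def2-SVP gave them, the barrier in electronic energy above the reactant at its lowest located minimum in the gas phase is 24.1 kcal/mol at B3LYP-D3(BJ)/def2-SVP, 31.0 kcal/mol at M06-2X/def2-TZVP, 29.6 kcal/mol at ωB97X-D/6-311+G(d,p), 31.0 kcal/mol at ωB97X-D/def2-TZVP and 32.2 kcal/mol at ωB97M-V/def2-TZVP.

Each of these can be set against the level that produced the geometries. For the first, going from B3LYP-D3(BJ)/def2-SVP to M06-2X/def2-TZVP//B3LYP-D3(BJ)/def2-SVP, in electronic energy in the gas phase, raises the barrier, counted from the reactant at its lowest located minimum, by 6.9 kcal/mol. Next, going from B3LYP-D3(BJ)/def2-SVP to ωB97X-D/6-311+G(d,p)//B3LYP-D3(BJ)/def2-SVP, in electronic energy in the gas phase, raises the barrier, counted from the reactant at its lowest located minimum, by 5.5 kcal/mol. Finally, going from B3LYP-D3(BJ)/def2-SVP to ωB97X-D/def2-TZVP//B3LYP-D3(BJ)/def2-SVP, in electronic energy in the gas phase, raises the barrier, counted from the reactant at its lowest located minimum, by 6.9 kcal/mol.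

One question remains: where does the step lead?

The opening has a 20.2 kcal/mol reaction energy in electronic energy between the reactant and the product, each at its lowest located minimum at ωB97M-V/def2-TZVP//B3LYP-D3(BJ)/def2-SVP in the gas phase. The blind forecast of 12.0 kcal/mol for the reaction energy in electronic energy between the reactant and the product, each at its lowest located minimum at ωB97M-V/def2-TZVP//B3LYP-D3(BJ)/def2-SVP in the gas phase was 8.2 kcal/mol too low.

The path has a 26.7 kcal/mol reaction energy in electronic energy between the minima at the two ends of the path at ωB97M-V/def2-TZVP//B3LYP-D3(BJ)/def2-SVP in the gas phase.

Those two ends also show a 20.6 kcal/mol reaction energy in electronic energy between the minima at the two ends of the path at B3LYP-D3(BJ)/def2-SVP in the gas phase.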